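In the reactant `O=C[C:1]1=[CH:9][C@@H:7](c2ccccc2)[S:5](=O)(=O)[CH2:4]1`, the sulfone sulfur S5 carries two oxygens and sits in a five-membered ring with a carbon on each side. One of these carbons, C7, bears a phenyl group and a hydrogen. The other, C4, is a methylene. C7 is joined to C9, C4 is joined to C1, and C1 and C9 share the double bond of the ring. C1 carries the formyl group. The step as drawn runs `O=C[C:1]1=[CH:9][C@@H:7](c2ccccc2)[S:5](=O)(=O)[CH2:4]1>>O=C[C:1](/[CH:9]=[CH:7]\c1ccccc1)=[CH2:4].O=[S:5]=O`.

As drawn, from left to right, this step is a cheletropic loss of sulfur dioxide from a 3-sulfolene to a diene.

Which bonds have to change? C7-S5 and C4-S5 break, which frees sulfur dioxide, `O=S=O`. In the diene `[CH2:4]=[C:1](C=O)/[CH:9]=[CH:7]\c1ccccc1`, C7-C9 rises to a double bond, C1-C4 rises to a double bond, and C9-C1 drops to a single bond. The formyl group stays on C1, and the phenyl group stays on C7, drawn cis to C1.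

What should the step cost? The forecaster reasoned that the benzylic weakening of C7-S5 would reduce the barrier of a concerted loss. It expected the reaction to stay uphill in electronic energy, with two carbon-sulfur bonds lost against one new pi bond and the diene conjugation. The benzylic and formyl conjugation should pull that reaction energy down. The inward phenyl group of the cis diene should push it back up.

How high is the saddle point, then? What follows is electronic energy at ωB97M-V/def2-TZVP on geometries from B3LYP-D3(BJ)/def2-SVP in the gas phase wherever nothing else is named, with each barrier counted from the reactant at its lowest located minimum. On that footing the calculation finds a barrier of 34.8 kcal/mol in electronic energy above the reactant at its lowest located minimum at ωB97M-V/def2-TZVP//B3LYP-D3(BJ)/def2-SVP in the gas phase. The blind forecast of 34.0 kcal/mol for the barrier in electronic energy above the reactant at its lowest located minimum at ωB97M-V/def2-TZVP//B3LYP-D3(BJ)/def2-SVP in the gas phase came out 0.8 kcal/mol too low, which counts as a hit.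

What happens to that height when the geometries stay and only the level changes? On the geometries optimised at B3LYP-D3(BJ)/def2-SVP, the saddle point's and those of the minima on both sides, the barrier in electronic energy above the reactant at its lowest located minimum in the gas phase comes to 19.3 kcal/mol at B3LYP-D3(BJ)/def2-SVP, 28.8 kcal/mol at M06-2X/6-311+G(d,p), 29.9 kcal/mol at M06-2X/6-31G(d), 29.0 kcal/mol at ωB97X-D/def2-SVP and 34.8 kcal/mol at ωB97M-V/def2-TZVP. Three of these levels can each be set against the level that made the geometries. First, set against B3LYP-D3(BJ)/def2-SVP, M06-2X/6-311+G(d,p)//B3LYP-D3(BJ)/def2-SVP raises the barrier, counted from the reactant at its lowest located minimum, by 9.5 kcal/mol, both in electronic energy in the gas phase. Next, set against B3LYP-D3(BJ)/def2-SVP, M06-2X/6-31G(d)//B3LYP-D3(BJ)/def2-SVP raises the barrier, counted from the reactant at its lowest located minimum, by 10.6 kcal/mol, both in electronic energy in the gas phase. Then, set against B3LYP-D3(BJ)/def2-SVP, ωB97X-D/def2-SVP//B3LYP-D3(BJ)/def2-SVP raises the barrier, counted from the reactant at its lowest located minimum, by 9.7 kcal/mol, both in electronic energy in the gas phase.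

Where does the step lead? The path closes with a reaction energy in electronic energy between the minima at the two ends of the path at ωB97M-V/def2-TZVP//B3LYP-D3(BJ)/def2-SVP in the gas phase that comes to 15.3 kcal/mol. The step also shows a reaction energy in electronic energy between the minima at the two ends of the path at B3LYP-D3(BJ)/def2-SVP in the gas phase that comes to 3.4 kcal/mol. The separated molecules give a reaction energy in electronic energy between the separate, relaxed molecules of the two sides at ωB97M-V/def2-TZVP//B3LYP-D3(BJ)/def2-SVP in the gas phase that comes to 18.6 kcal/mol. The blind forecast of 11.0 kcal/mol for the reaction energy in electronic energy between the separate, relaxed molecules of the two sides at ωB97M-V/def2-TZVP//B3LYP-D3(BJ)/def2-SVP in the gas phase came out 7.6 kcal/mol too low.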